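Which bonds have to be made and broken in the step `C[C:6](C)([C:7]#[CH:3])[O:8][S@@:9](=O)c1ccc(Br)cc1>>C[C:6](C)=[C:7]=[CH:3][S:9](=O)(c1ccc(Br)cc1)=[O:8]`, and how does this step stand in its class? The step drawn here, read from left to right, is a [2,3] rearrangement of a propargyl sulfinate to an allenyl sulfone.

C3-S9 has to be made and C6-O8 has to be broken. The left side is a sulfinate ester. Its S9 carries O8, a second oxygen by a double bond, and a benzene ring with bromine para to the sulfur, and S9 is drawn with a defined configuration. O8 links S9 to C6, which also carries two methyl groups and C7. C7 and C3 make up an alkyne, and C3 is its terminal carbon, bearing one hydrogen. In the drawing of the reactant, S9, O8, C6, C7 and C3 form an open chain of five atoms with S9 and C3 at its ends.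

The right side is an allene with a sulfonyl group on its end carbon. C7 is its central carbon, double-bonded to C6 and to C3. C6 bears the two methyl groups and C3 bears S9 and the hydrogen. In the new bond C3-S9 the sulfur is attached directly to carbon. O8 is now bonded to S9 alone: O8-S9 rises to a double bond. C7-C6 rises to a double bond as well. C3-C7 is triple on the left and double on the right. S9 carries two doubly bonded oxygens, and it is drawn with no configuration.

Both levels are run on one set of geometries, from B3LYP-D3(BJ)/def2-SVP; reaction energies are differences between the reactant and the product, each at its lowest located minimum; electronic energies in the gas phase are used throughout. From M06-2X/def2-TZVP to ωB97M-V/def2-TZVP this step's reaction energy goes from -11.0 kcal/mol to -13.6 kcal/mol, a shift of -2.6 kcal/mol. Within the class, over 85 counted steps, the same change of level shifts the reaction energy by -3.1 kcal/mol in the median, by -3.6 kcal/mol to -2.5 kcal/mol in eight of ten; among those counted, this step lies inside that span. As to a further step of the class, take 3.1 kcal/mol off the value at M06-2X/def2-TZVP, and the result estimates that step's reaction energy at ωB97M-V/def2-TZVP, allowing 0.6 kcal/mol (how far that span reaches from its median); it is the shift's spread that the margin measures: how near either level comes to the true value is another matter. Worked on this step, -11.0 kcal/mol less 3.1 kcal/mol makes -14.1 kcal/mol; at ωB97M-V/def2-TZVP the calculation gives -13.6 kcal/mol, a gap of 0.5 kcal/mol, inside the margin; without the median shift the two values lie 2.6 kcal/mol apart.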